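Bonds to make and to break in `C/[N:4]=[N+:6](\C)[N-:8]C(=O)C(F)(F)F.c1coc([C:5]#[CH:9])c1>>C[N:4]1[N:6](C)[N:8](C(=O)C(F)(F)F)[CH:9]=[C:5]1c1ccco1`: N4-C5 and N8-C9 form, and no bond breaks outright. As drawn, from left to right, this step is a 1,3-dipolar cycloaddition of an azimine to an alkyne.

Now the partners, atom by atom. The azimine `C/[N:4]=[N+:6](\C)[N-:8]C(=O)C(F)(F)F` is an open chain of three nitrogens: N4, N6 and N8. N4 carries a methyl group and is double-bonded to N6. N6 carries the second methyl group and the formal plus charge. N8 carries the formal minus charge and the trifluoroacetyl group, attached through its carbonyl carbon, with the three fluorines on the next carbon along. The alkyne `[CH:9]#[C:5]c1ccco1` has a terminal triple bond, C5-C9. C9 is the end carbon and holds one hydrogen. C5 is the inner carbon and is joined to the furan ring, at the ring carbon next to the ring oxygen.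

The pairing as drawn: N4, the methyl-bearing end of the chain, bonds to C5, the carbon with the furan ring. N8, the acylated end, bonds to C9, the carbon with the hydrogen.

The product `C[N:4]1[C:5](c2ccco2)=[CH:9][N:8](C(=O)C(F)(F)F)[N:6]1C` has a new ring of five atoms: N4, N6, N8, C9 and C5. N4-N6 drops to a single bond, and C5-C9 is now a double bond. N6-N8 is drawn single on both sides. The formal charges are gone, with every nitrogen drawn neutral. In the new ring, N4 and N6 each bear a methyl group, N8 bears the trifluoroacetyl group, C9 bears its hydrogen and C5 bears the furan ring.

Counted from the separated molecules: electronic energies, gas phase, geometries from B3LYP-D3(BJ)/def2-SVP throughout. This step's barrier reads 5.3 kcal/mol at B3LYP-D3(BJ)/def2-SVP and 11.2 kcal/mol at B3LYP-D3(BJ)/def2-TZVP, a move by +5.9 kcal/mol. For that change the class's median is +5.2 kcal/mol over 255 steps computed alike; eight of ten lie between +3.7 kcal/mol and +6.3 kcal/mol; this step lies inside that span. In eight of ten or more of these steps the class's median, added to the barrier at B3LYP-D3(BJ)/def2-SVP, gave the barrier at B3LYP-D3(BJ)/def2-TZVP to within 1.5 kcal/mol: on a next step of the class computed alike allow for that much. Held against this step: the sum, 10.5 kcal/mol, lies 0.7 kcal/mol from the barrier at B3LYP-D3(BJ)/def2-TZVP, 11.2 kcal/mol: inside the allowance.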